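`O=[C:7]1[CH2:8]/[C:5](=C/c2ccncc2)[O:9]1>>O=[C:7]=[O:9].C(c1ccncc1)=[C:5]=[CH2:8]`

`O=[C:7]1[CH2:8]/[C:5](=C/OC(F)(F)F)[O:9]1>>O=[C:7]=[O:9].FC(F)(F)OC=[C:5]=[CH2:8]`

As drawn, from left to right, either reaction is a loss of carbon dioxide from a 4-alkylidene beta-lactone to an allene.

Common to the 4-pyridyl member and the trifluoromethoxy member is the four-membered lactone ring of the reactant. Its atoms are the carbonyl carbon C7, the methylene carbon C8, the alkylidene carbon C5 and the ring oxygen O9. Outside the ring, C5 carries a double bond to a methine carbon that has no label. The bond changes are the same in both reactions: C8-C7 and O9-C5 break. Between atoms not yet joined, no bond forms as drawn. C8-C5 rises to a double bond, and C7-O9 rises to a double bond. The one group that differs stands on the unlabelled methine carbon. In the 4-pyridyl member it is a pyridine ring, joined through the carbon opposite its nitrogen; in the trifluoromethoxy member it is a trifluoromethoxy group, joined through its oxygen. Either group is thus one atom removed from C5, next to a reacting atom and on none. The products are carbon dioxide, made up of C7, its carbonyl oxygen and O9, and an allene. In the allene C5 is the middle carbon, with C8 as a terminal methylene on one side and the methine carbon, bearing the group, on the other.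

The two barriers have the same kind of zero: the reactant at its lowest located minimum; a gap is called only where it is larger than 1.0 kcal/mol; the kind of energy and the level stay the same throughout: electronic energy, at B3LYP-D3(BJ)/def2-SVP; one set of geometries, from the gas phase, serves both media.

The barriers in the gas phase are 49.3 kcal/mol for the 4-pyridyl member and 54.5 kcal/mol for the trifluoromethoxy member, a gap of 5.2 kcal/mol with the 4-pyridyl member as the lower.

In a conductor-like polarizable continuum model of acetonitrile, the 4-pyridyl member has a barrier of 47.4 kcal/mol and the trifluoromethoxy member one of 54.5 kcal/mol; between the two lies a gap of 7.1 kcal/mol, the 4-pyridyl member being the lower.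

With the change of medium the 4-pyridyl member's barrier moves by -1.9 kcal/mol and the trifluoromethoxy member's by 0.0 kcal/mol; the gap between the two, counted as the trifluoromethoxy member's barrier less the 4-pyridyl member's, changes from +5.2 kcal/mol to +7.1 kcal/mol, by 1.9 kcal/mol.

Across 48 counted pairs of 48 reactions in this class, 2.4 kcal/mol is the median size of a barrier's move and 1.3 kcal/mol that of a gap's; eight of ten gaps move by 2.5 kcal/mol or less; where the gap is called in the gas phase, in 35 pairs, the order holds in the conductor-like model of acetonitrile in 31, turns in 1 and is too close to call in 3; this pair is one of those counted.

Should a further pair of this class come up, the gap in the gas phase carries over to the conductor-like model of acetonitrile as it is, within 2.5 kcal/mol in eight cases of ten; against a gap's 1.3 kcal/mol, a barrier's own median move is 2.4 kcal/mol: more, but not twice as much; none of these numbers says how accurate the continuum model is.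

Here the gap moves by 1.9 kcal/mol, which is within the allowance of 2.5 kcal/mol; and the order stands: the lower barrier is the 4-pyridyl member's in the gas phase and in the conductor-like model of acetonitrile.

How often such an estimate holds was counted on some computed cases of the class; for further cases it may hold less often.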